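Look at the reacting atoms of this step and at the groups they carry, as you read the drawing: `O=[C:7]=[CH:4]C(F)(F)F.C1C[CH:2]=[CH:5]O1>>O=[C:7]1[C@H:4](C(F)(F)F)[C@H:5]2OCC[C@@H:2]12`. As drawn, from left to right, this step is a [2+2] cycloaddition of a ketene with an alkene to a cyclobutanone. What is the left-hand molecule? It is a ketene, in which C7 stands between the oxygen and C4, with a double bond to each. C4 bears the trifluoromethyl group and one hydrogen. And its partner? That is a dihydrofuran, a five-membered cyclic enol ether with one ring oxygen and one carbon-carbon double bond. Its double bond is C2-C5. C5 carries the ring oxygen, and C2 carries a ring methylene group. What do you find on the right? You find one molecule with two fused rings, a four-membered ketone ring and a five-membered ether ring. Which bonds are new? C4-C5 forms, joining the carbon with the trifluoromethyl group to the carbon with the ring oxygen. C7-C2 forms as well, joining the carbonyl carbon to the carbon with the ring methylene group. And what is gone? C4-C7 drops to a single bond, and C2-C5 drops to a single bond, which is the bond the two rings share. The product is drawn with a defined configuration at C2, C4 and C5. The class is one in which two molecules become one; a single level serves throughout, B3LYP-D3(BJ)/def2-SVP in the gas phase, for geometries and harmonic frequencies too; both reaction energies are differences between the separate, relaxed molecules of the two sides, product side less reactant side. This step has an electronic reaction energy of -28.9 kcal/mol; with zero-point energy it stands at -25.1 kcal/mol: a correction of +3.8 kcal/mol. Zero-point energy is what vibrations hold even at absolute zero; where two molecules join, part of their translation and rotation turns into new vibrations, which add to the product side's zero-point energy. Whatever the class, over 22,029 computed steps in which two molecules become one, the largest with 28 non-hydrogen atoms, the corrections have their median at +4.5 kcal/mol; +3.4 kcal/mol to +5.6 kcal/mol holds four in five; so a step of no known class is estimated by its electronic reaction energy plus 4.5 kcal/mol, with 1.1 kcal/mol as the margin. That count is mostly of cycloadditions, though, and a whole class of any kind can lie outside its margin. Within the class, over 85 counted steps, the correction has its median at +4.1 kcal/mol; +3.5 kcal/mol to +5.0 kcal/mol holds four of five; this step lies inside that range. The class's rule gives a further step's reaction energy with zero-point energy as its electronic reaction energy plus 4.1 kcal/mol, give or take 0.9 kcal/mol, that range's farthest reach from its median; the two margins come from how far the corrections scatter; the error of the level itself is in neither. On this step, by the count of molecules alone, -28.9 kcal/mol plus 4.5 kcal/mol gives -24.4 kcal/mol, 0.7 kcal/mol from the computed -25.1 kcal/mol: inside the count's margin of 1.1 kcal/mol. Worked with the class's median, -28.9 kcal/mol plus 4.1 kcal/mol comes to -24.8 kcal/mol, 0.3 kcal/mol from the computed -25.1 kcal/mol, inside the class's margin of 0.9 kcal/mol; here the class's rule comes nearer.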